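`Cl[C:3]1=[CH:6][CH:9]=[CH:1]C1.C[CH:7]=[O:2]>>C[C@@H:7]1[C@@:3]2(Cl)C[C@H:1]([CH:9]=[CH:6]2)[O:2]1`

`C[C:3]1=[CH:6][CH:9]=[CH:1]C1.C[CH:7]=[O:2]>>C[C@@:3]12C[C@@H:1]([CH:9]=[CH:6]1)[O:2][C@H:7]2C`

One class holds both reactions shown: taken from left to right as drawn, either one is a hetero-Diels-Alder reaction of a diene with a heterodienophile.

The single change between the two structures is the group on C3: chlorine in the chloro member, methyl in the methyl member. On the left-hand side of each reaction stand two separate molecules, a cyclopentadiene ring carrying that group and acetaldehyde; on the right-hand side stands one bridged bicyclic molecule, with C3 and C1 as its bridgeheads and O2 and C7 in one of its bridges. In both members the right-hand side has two bonds that the left-hand side lacks: C3-C7 and C1-O2 are the new bonds. Each of C3-C6, C9-C1 and C7-O2 drops to a single bond, and C6-C9 rises to a double bond. The changed group sits directly on C3, an atom whose bonds change, on each side of each reaction.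

Right-hand side less left-hand side, taken between the separate, relaxed molecules of the two sides: that is either member's reaction energy; at neither level is a structure relaxed again: reactants and products stand as optimised at B3LYP-D3(BJ)/def2-SVP; reaction energies are ranked with their signs, the more negative being the lower, and not ranked at 1.0 kcal/mol or less apart; neither the kind of energy nor the medium changes: each number is an electronic reaction energy in the gas phase. At B3LYP-D3(BJ)/def2-SVP the reaction energy of the chloro member is -9.8 kcal/mol and that of the methyl member -8.1 kcal/mol; the chloro member's reaction energy is the lower of the two, by 1.7 kcal/mol. Taken at B3LYP-D3(BJ)/def2-TZVP, the reaction energy is -3.5 kcal/mol in the chloro member's case and -2.0 kcal/mol in the methyl member's; the chloro member's reaction energy is the lower of the two, by 1.5 kcal/mol. The methyl member's reaction energy less the chloro member's equals the energy of an exchange on paper, in which the methyl member's reaction runs forwards and the chloro member's backwards. The chloro member's reaction energy shifts by +6.3 kcal/mol between B3LYP-D3(BJ)/def2-SVP and B3LYP-D3(BJ)/def2-TZVP; the methyl member's shifts by +6.1 kcal/mol; that takes the difference from +1.7 kcal/mol to +1.5 kcal/mol: a change of 0.2 kcal/mol. Within the class (527 counted pairs from 530 reactions), the median shift of a reaction energy is 6.7 kcal/mol in size, the median change of a difference 0.4 kcal/mol; eight in ten differences change by 1.0 kcal/mol or less; for the 381 pairs that can be ranked at B3LYP-D3(BJ)/def2-SVP, the ranking at B3LYP-D3(BJ)/def2-TZVP is the same in 360, reversed in 2 and too close to call in 19; this pair is part of that count. If the pair is a new one of this class, estimate the difference at B3LYP-D3(BJ)/def2-TZVP by the one at B3LYP-D3(BJ)/def2-SVP; eight times out of ten the two lie within 1.0 kcal/mol; the lower member stays the lower in 360 of 381 pairs that can be ranked; the 0.4 kcal/mol of a difference compares with 6.7 kcal/mol for a reaction energy on its own: at least double; what is measured is the change of level, not the error of either level. Carried over unchanged, this pair's difference would be off by 0.2 kcal/mol, within the 1.0 kcal/mol allowed; the chloro member stays the lower member, at B3LYP-D3(BJ)/def2-SVP and at B3LYP-D3(BJ)/def2-TZVP.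

How often such an estimate holds was counted on some computed cases of the class; for further cases it may hold less often.

On the same geometries the more reliable ωB97M-V/def2-TZVP gives reaction energies of -12.3 kcal/mol for the chloro member and -10.9 kcal/mol for the methyl member.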